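Take a look at what the forecaster saw on the board: `C[CH:8]=[N+:6]=[N-:9].COC(OC)/[CH:7]=[CH:1]/C>>COC(OC)[CH:7]1[C@H:8](C)[N:6]=[N:9][C@H:1]1C`. What strikes you first? The forecaster thought that the alkene was not genuinely activated. As drawn, from left to right, this step is a 1,3-dipolar cycloaddition of a diazo compound to an alkene. Partner A is `C[CH:8]=[N+:6]=[N-:9]`, which bears N6, C8 and N9, and partner B is `C/[CH:1]=[CH:7]/C(OC)OC`, which bears C1 and C7.

Now the labels, so that you can follow the atoms. C8 carries a methyl group and is joined to N6, and N6 is joined to N9. C7 carries the dimethyl acetal group and C1 carries a methyl group. C8-C7 forms and N9-C1 forms, so a ring of five atoms closes.

Where did the forecaster go from there? The forecaster reasoned that the acetal on C7 would withdraw electrons inductively and could not conjugate with the double bond. It expected the methyl on C1 to act as a weak donor. The forecaster pictured the filled orbital of the dipole meeting the empty orbital of the alkene. The forecaster took that empty orbital to have its largest coefficient on C7, next to the electron-poor acetal, but that is probably mistaken, as the acetal and the methyl would both tend to put it on C1. The forecaster concluded that C8-C7 should be the shorter of the two new bonds at the transition state and N9-C1 the longer. It judged the alkene weakly polarized, so the difference between the two should stay moderate.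

And the barrier? The forecaster argued that three substituents on the reacting atoms and an unactivated trans alkene should push it up. It assumed that the loss of translational and rotational freedom would add a further penalty in free energy. The forecaster concluded that the transition state would be central.

Now turn to the calculation. The saddle point comes with a single imaginary frequency of 432i cm-1, and the path has a single stage.

What about C8-C7? The optimised structure has C8-C7 measuring 2.30 Å at the transition state. The forecast of 2.22 Å for C8-C7 is 0.08 Å shorter than the calculated value and counts as a hit.

Then N9-C1. Here the same structure shows N9-C1 measuring 2.23 Å. The forecast of 2.45 Å for N9-C1 is 0.22 Å longer than the calculated value. The forecast that C8-C7 would be the shorter of the two new bonds at the transition state does not hold.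

Follow the path to its end and you reach C8-C7 measuring 1.55 Å at the product end of the path and N9-C1 measuring 1.49 Å.

How far have the bonds come at the saddle point? Charges are IAO charges and bond orders are Wiberg bond orders in the IAO basis, at B3LYP-D3(BJ)/def2-SVP. On that scale you find a C8-C7 bond order of 0.33 at the transition state and an N9-C1 bond order of 0.31. Among the neighbouring bonds you find a C8-N6 bond order of 1.28, a C7-C1 bond order of 1.55 and an N6-N9 bond order of 2.26. Look also at the diazo carbon: the path starts with C8 with a charge of -0.24 e at the reactant end of the path and reaches C8 with a charge of -0.12 e at the transition state. The two forming bonds have made 33% of their change in bond order on average. C8-C7 and N9-C1 are about equally far along at the transition state, and the calculation assigns a synchronicity of 0.96 at the transition state. The blind forecast that the transition state would be central does not hold: the transition state is early.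

Now for the energies. Unless the sentence names something else, read every energy as free energy (harmonic, 1 M) at M06-2X/def2-TZVP on geometries from B3LYP-D3(BJ)/def2-SVP in the gas phase and every barrier as measured from the separated molecules. What does it cost to bring each partner to its shape at the saddle point? The electronic distortion energy of partner B at B3LYP-D3(BJ)/def2-SVP in the gas phase, 9.2 kcal/mol, is smaller than that of partner A, 18.8 kcal/mol. The 18.8 kcal/mol of electronic energy to distort partner A, the 9.2 kcal/mol of electronic energy to distort partner B and the electronic interaction energy of -17.3 kcal/mol between them add up to the barrier of 10.7 kcal/mol in electronic energy above the separated molecules at B3LYP-D3(BJ)/def2-SVP in the gas phase.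

The step as a whole carries a -18.5 kcal/mol reaction energy in free energy (harmonic, 1 M) between the separate, relaxed molecules of the two sides at M06-2X/def2-TZVP//B3LYP-D3(BJ)/def2-SVP in the gas phase.

And how high is the climb that the forecaster was asked about? The calculation gives a 29.5 kcal/mol barrier in free energy (harmonic, 1 M) above the separated molecules at M06-2X/def2-TZVP//B3LYP-D3(BJ)/def2-SVP in the gas phase. The blind forecast of 29.0 kcal/mol for the barrier in free energy (harmonic, 1 M) above the separated molecules at M06-2X/def2-TZVP//B3LYP-D3(BJ)/def2-SVP in the gas phase lies 0.5 kcal/mol under the calculated value and counts as a hit.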